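Take the step `[H]/[N:2]=[C:9](/[CH:8]=[CH:3]\C)[NH:6]C>>C[CH:3]([CH:8]=[C:9]=[NH:2])[NH:6]C`: N6-C3 has to form and N6-C9 has to break. Now read the two structures side by side. In the reactant N6 is bonded to C9, a carbon that also carries N2 and C8, and C3 is the other end of the carbon-carbon double bond. In the product N6 is bonded to C3, which keeps its methyl group. C8-C3 drops to a single bond and C9-C8 rises to a double bond, so the chain ends with C9 joined to C8 and to N2 by double bonds.

The saddle point and the minima on both sides were optimised at B3LYP-D3(BJ)/def2-SVP in the gas phase. At that saddle point four of the five labelled atoms form a ring. Every other level here is a single point on those geometries. So you have two open questions. How high is the barrier for this step? And how far does that number differ from one level to the next?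

Barriers are counted from the minimum at the reactant end of the path; unless something else is named they are given in electronic energy, in the gas phase, at B3LYP-D3(BJ)/def2-SVP. Which level do you take first? Take the one that keeps the basis set, then the one that differs in functional and basis set. What does the first change do to the barrier? In the calculation, going from B3LYP-D3(BJ)/def2-SVP to B3LYP/def2-SVP//B3LYP-D3(BJ)/def2-SVP, in electronic energy in the gas phase, moves the barrier, counted from the minimum at the reactant end of the path, by 1.0 kcal/mol, which counts as about the same. And the second change? On this one, going from B3LYP-D3(BJ)/def2-SVP to M06-2X/def2-TZVP//B3LYP-D3(BJ)/def2-SVP, in electronic energy in the gas phase, raises the barrier, counted from the minimum at the reactant end of the path, by 1.1 kcal/mol.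

Now the barriers themselves, in that order of levels. For the passage of N6 from C9 to C3, the calculation gives a barrier of 64.5 kcal/mol in electronic energy above the minimum at the reactant end of the path at B3LYP-D3(BJ)/def2-SVP in the gas phase. Next in the order stands a barrier of 65.5 kcal/mol in electronic energy above the minimum at the reactant end of the path at B3LYP/def2-SVP//B3LYP-D3(BJ)/def2-SVP in the gas phase. The last of the three is a barrier of 65.7 kcal/mol in electronic energy above the minimum at the reactant end of the path at M06-2X/def2-TZVP//B3LYP-D3(BJ)/def2-SVP in the gas phase.

What about the two ends of the path, the reactant and the product? Here the calculation has a reaction energy of 21.9 kcal/mol in electronic energy between the minima at the two ends of the path at B3LYP-D3(BJ)/def2-SVP in the gas phase. Next in the order stands a reaction energy of 22.2 kcal/mol in electronic energy between the minima at the two ends of the path at B3LYP/def2-SVP//B3LYP-D3(BJ)/def2-SVP in the gas phase. And then comes a reaction energy of 19.3 kcal/mol in electronic energy between the minima at the two ends of the path at M06-2X/def2-TZVP//B3LYP-D3(BJ)/def2-SVP in the gas phase.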